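`COC[N:8]=[N+:5]=[N-:3].c1coc([C:4]#[CH:9])c1`

I start with what sits on the reacting atoms. A methoxymethyl group hangs on N8, one end of a chain of three nitrogens, N8, N5 and N3. N3 at the other end carries no group. The drawing puts a plus charge on N5 and a minus charge on N3. In the other molecule a triple bond joins C4 and C9. C4 bears a furan ring and C9 bears a hydrogen. I write the step down: `COC[N:8]=[N+:5]=[N-:3].c1coc([C:4]#[CH:9])c1>>COC[n:8]1[n:5][n:3][cH:9][c:4]1-c1ccco1`.

As drawn, from left to right, this step is a 1,3-dipolar cycloaddition of an azide to an alkyne.

Partner A is `COC[N:8]=[N+:5]=[N-:3]`, which bears N3, N5 and N8, and partner B is `[CH:9]#[C:4]c1ccco1`, which bears C4 and C9. Two new bonds have to form, N8-C4 and N3-C9, and they close a five-membered ring. N8-C4 joins the two atoms that carry the groups. N3-C9 joins the two bare ends. In the product the methoxymethyl group and the furan ring stand on neighbouring ring atoms.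

What would one expect from the structures alone? The forecaster reasoned that the methoxymethyl group would neither activate nor deactivate the azide. It thought the alkyne would be a poor partner. The forecaster reasoned that the furan ring would polarize the triple bond and leave more electron density on C9. It mistook N3 for the nucleophilic end, which in an azide is the substituted nitrogen, N8. From that mistaken premise the forecaster judged the pairing of N3 with C9 to be mismatched in polarity. It still expected the bond to the open terminal carbon to form more readily. The forecaster reasoned that the two groups would keep N8-C4 at the longer distance. It expected N3-C9 to be further along than N8-C4 at the transition state. The supposed mismatch and the meeting of the two substituted atoms should, it thought, push the barrier a little above the ordinary range.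

Now the saddle point. The optimised structure has lengths of 2.23 Å for N8-C4 and 2.12 Å for N3-C9 at the transition state. For the bond at C4: the forecast of 2.30 Å for N8-C4 came out 0.07 Å too long, which counts as a hit. The forecast of 2.18 Å for N3-C9 came out 0.06 Å too long, which counts as a hit.

How far has each bond come? By bond order is meant the Wiberg bond order in the IAO basis, by charge the IAO charge, at B3LYP-D3(BJ)/def2-SVP. N8-C4 stands at 21% of its change in bond order at the transition state, and N3-C9 stands at 24% of its change in bond order. The blind forecast that N3-C9 would be further along than N8-C4 at the transition state does not hold: N3-C9 and N8-C4 are about equally far along at the transition state. Across the pair I read a synchronicity of 0.94 at the transition state. Next I check the old framework: the saddle point has N8-N5 with a bond order of 1.47 at the transition state, N5-N3 with a bond order of 2.12 and C4-C9 with a bond order of 2.44. The transition state is early, and the path runs in one stage.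

Which way do the electrons have the easier route between the frontier orbitals? The gap from the HOMO of partner A to the LUMO of partner B at B3LYP-D3(BJ)/def2-SVP, 6.5 eV, is larger than the gap from the HOMO of partner B to the LUMO of partner A at B3LYP-D3(BJ)/def2-SVP, 5.3 eV.

How high is the barrier? What follows is free energy (low modes after Grimme, 1 M) at PBE0-D3(BJ)/def2-TZVP on geometries from B3LYP-D3(BJ)/def2-SVP in the gas phase, with each barrier counted from the separated molecules, wherever nothing else is named. The climb comes out as a barrier of 27.1 kcal/mol above the separated molecules, in free energy (low modes after Grimme, 1 M) at PBE0-D3(BJ)/def2-TZVP//B3LYP-D3(BJ)/def2-SVP in the gas phase. The blind forecast of 28.0 kcal/mol for the barrier in free energy (low modes after Grimme, 1 M) above the separated molecules at PBE0-D3(BJ)/def2-TZVP//B3LYP-D3(BJ)/def2-SVP in the gas phase came out 0.9 kcal/mol too high, which counts as a hit.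

What does it cost, in electronic energy, to bend each partner into shape? The electronic distortion energy of partner B at B3LYP-D3(BJ)/def2-SVP in the gas phase, 9.3 kcal/mol, is smaller than that of partner A, 17.5 kcal/mol. Against that stands an electronic interaction energy of -15.1 kcal/mol between the two distorted partners at the transition state at B3LYP-D3(BJ)/def2-SVP in the gas phase.

Where does the step end? It ends at a reaction energy of -61.4 kcal/mol between the separate, relaxed molecules of the two sides, in free energy (low modes after Grimme, 1 M) at PBE0-D3(BJ)/def2-TZVP//B3LYP-D3(BJ)/def2-SVP in the gas phase.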